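In `O=[C:7]=[C:6](Cl)Cl.CC(=O)N(C)[C:3]#[C:9]C(F)(F)F>>CC(=O)N(C)[C:3]1=[C:9](C(F)(F)F)[C:6](Cl)(Cl)[C:7]1=O`, the new bonds are C6-C9 and C7-C3. C7 bears the oxygen and C6 the two chlorines, while C3 bears the nitrogen of the amide group and C9 the trifluoromethyl group. On the ketene side C6-C7 drops to a single bond, and on the alkyne side C3-C9, drawn triple on the left, is drawn double on the right. C7 ends up joined to C3 and C6 to C9, so a ring of four carbon atoms closes. As drawn, from left to right, this step is a [2+2] cycloaddition of a ketene with an alkyne to a cyclobutenone.

How high does the path climb between these two ends, and is that height one number or several? A height needs a kind of energy, a zero, a level and a medium. Unless something else is named, an energy here is an electronic energy at ωB97M-V/def2-TZVP on geometries from B3LYP-D3(BJ)/def2-SVP in the gas phase and a barrier is counted from the separated molecules. The climb to the saddle point comes out as a 20.9 kcal/mol barrier in electronic energy above the separated molecules at ωB97M-V/def2-TZVP//B3LYP-D3(BJ)/def2-SVP in the gas phase.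

What happens to that height as the kind of energy changes? With zero-point energy counted, the step has a 21.1 kcal/mol barrier in electronic energy with zero-point energy above the separated molecules at ωB97M-V/def2-TZVP//B3LYP-D3(BJ)/def2-SVP in the gas phase. The next kind is enthalpy, and there the step has a 20.8 kcal/mol barrier in enthalpy above the separated molecules at ωB97M-V/def2-TZVP//B3LYP-D3(BJ)/def2-SVP in the gas phase.

And in free energy? The free energy of activation is the difference in Gibbs free energy between the transition state and the starting state, the quantity that enters the rate constant of transition-state theory. The harmonic treatment gives a 34.6 kcal/mol barrier in free energy (harmonic, 1 atm) above the separated molecules at ωB97M-V/def2-TZVP//B3LYP-D3(BJ)/def2-SVP in the gas phase. The treatment of the low modes then brings a 35.6 kcal/mol barrier in free energy (low modes after Grimme, 1 atm) above the separated molecules at ωB97M-V/def2-TZVP//B3LYP-D3(BJ)/def2-SVP in the gas phase. A change of standard state leads to a 32.7 kcal/mol barrier in free energy (harmonic, 1 M) above the separated molecules at ωB97M-V/def2-TZVP//B3LYP-D3(BJ)/def2-SVP in the gas phase. With the low modes treated in the same way, that change of standard state leads to a 33.7 kcal/mol barrier in free energy (low modes after Grimme, 1 M) above the separated molecules at ωB97M-V/def2-TZVP//B3LYP-D3(BJ)/def2-SVP in the gas phase.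

Where does the count begin? A second starting point gives a 26.6 kcal/mol barrier in electronic energy above the complex of the two partners at ωB97M-V/def2-TZVP//B3LYP-D3(BJ)/def2-SVP in the gas phase. The same zero in free energy gives a 27.4 kcal/mol barrier in free energy (low modes after Grimme, 1 atm) above the complex of the two partners at ωB97M-V/def2-TZVP//B3LYP-D3(BJ)/def2-SVP in the gas phase. How far apart do the two zeros lie? Counted from the complex of the two partners the barrier in electronic energy at B3LYP-D3(BJ)/def2-SVP in the gas phase is 9.6 kcal/mol higher than counted from the separated molecules. Keep basis-set superposition in mind: with a double-zeta basis, partners that sit close use each other's basis functions, so the complex and the saddle point both come out a few kcal/mol too low relative to the separated molecules.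

Where does the step lead?

The path has a -50.9 kcal/mol reaction energy in electronic energy between the minima at the two ends of the path at B3LYP-D3(BJ)/def2-SVP in the gas phase.

The step has a -52.0 kcal/mol reaction energy in electronic energy between the minima at the two ends of the path at ωB97M-V/def2-TZVP//B3LYP-D3(BJ)/def2-SVP in the gas phase.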